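In `C[C:7]1=[C:4](c2ccoc2)[CH2:3][C:8](=O)[O:1][CH2:2]1>>C[C:7]([C:4](c1ccoc1)=[CH2:3])=[CH2:2].O=[C:8]=[O:1]`, the carbon-carbon double bond of the reactant carries a methyl group on C7 and a furan ring, attached through one of its ring carbons, on C4. The step drawn here, read from left to right, is a retro-hetero-Diels-Alder loss of carbon dioxide from a 3,6-dihydro-2-pyranone to a diene. The reactant is a cyclic ester whose ring has six members, in the sequence C7, C4, C3, C8, O1, C2. Next to C4 stands C3, a methylene group that links this alkene carbon to the carbonyl carbon C8. C8 bears the exocyclic carbonyl oxygen and the ring oxygen O1. O1 is bonded on its other side to C2, a second methylene group, and C2 is bonded to C7. Each methylene group therefore stands directly on one carbon of the double bond, and each is bonded to one end of the ester unit: C3 to the carbonyl carbon, C2 to the ring oxygen. The furan ring and the methyl group hold no reacting atom, and neither carries a bond that changes. Two bonds break: C3-C8 and C2-O1. C3-C4 rises to a double bond, C7-C2 rises to a double bond and O1-C8 rises to a double bond, while C4-C7 drops to a single bond. The new diene is an open chain that ends in C3 and C2 as methylene carbons, each with both of its hydrogens, and it keeps the furan ring on C4 and the methyl group on C7. C8 leaves as carbon dioxide, holding O1 and the carbonyl oxygen. Both barriers are electronic energies in the gas phase, counted from the reactant at its lowest located minimum, on geometries from B3LYP-D3(BJ)/def2-SVP. This step's barrier is 37.4 kcal/mol at B3LYP-D3(BJ)/def2-SVP and 43.2 kcal/mol at ωB97M-V/def2-TZVP: it moves by +5.8 kcal/mol. For that change the class's median is +5.8 kcal/mol over 476 steps computed alike; eight of ten lie between +4.9 kcal/mol and +7.3 kcal/mol; this step lies inside that span. In eight of ten or more of these steps the class's median, added to the barrier at B3LYP-D3(BJ)/def2-SVP, gave the barrier at ωB97M-V/def2-TZVP to within 1.5 kcal/mol: on a next step of the class computed alike allow for that much. For this step the sum is 43.2 kcal/mol and the barrier at ωB97M-V/def2-TZVP 43.2 kcal/mol: 0.0 kcal/mol apart, within the allowance.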